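Which bonds have to be made and broken, and between which labelled atoms, in `C[Si](C)(C)C[CH2:8][C:7](=O)[CH:6]=[N+:9]=[N-:4]>>C[Si](C)(C)C[CH2:8][CH:6]=[C:7]=O.[N:9]#[N:4]`? As drawn, from left to right, this step is a Wolff rearrangement. Three changes of connection are needed: C8-C6 forms, C8-C7 breaks and C6-N9 breaks. Two further bonds change in order as drawn: C7-C6 rises to a double bond, and N9-N4 rises to a triple bond.

The reactant `C[Si](C)(C)C[CH2:8][C:7](=O)[CH:6]=[N+:9]=[N-:4]` is a single molecule, a diazoketone with no net charge. Its silicon atom bears three methyl groups and one methylene carbon, and that methylene carbon is bonded to C8, a second methylene group. C8 is bonded to the carbonyl carbon C7, which bears the oxygen atom in a double bond. C7 is bonded in turn to C6, which carries one hydrogen atom and the diazo group. In that group N9 is the inner nitrogen, formally positive and double-bonded to C6, and N4 is the terminal nitrogen, formally negative and double-bonded to N9. The trimethylsilyl group and the methylene carbon beside it stand outside the list of changing bonds.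

The products are two molecules, the ketene `C[Si](C)(C)C[CH2:8][CH:6]=[C:7]=O` and dinitrogen `N#N`. In the ketene, C6 now bears C8, its hydrogen atom and C7, and C7 now bears C6 and the oxygen atom. The two nitrogen atoms now bear no formal charge.

B3LYP-D3(BJ)/def2-SVP, gas phase, for energies, geometries and harmonic frequencies alike; in this class one molecule passes through the saddle point, and both barriers count from the reactant at its lowest located minimum. Vibrations keep half a quantum each even at absolute zero: the zero-point energy; its change on the way to the saddle point goes into the barrier. A correction of -4.1 kcal/mol leads from 44.4 kcal/mol in electronic energy to 40.3 kcal/mol with zero-point energy. Four in five of 104 counted reactions of the class show a correction from -3.9 kcal/mol to -3.3 kcal/mol, median -3.6 kcal/mol. Taking 3.6 kcal/mol off the electronic barrier of each of these reactions gave the one with zero-point energy to within 0.3 kcal/mol in at least four cases in five: the margin to keep. For this reaction the median correction gives 40.8 kcal/mol, the computed barrier 40.3 kcal/mol: a gap of 0.5 kcal/mol, outside the margin. With the geometries unchanged, a better level, ωB97M-V/def2-TZVP, gives this step an electronic barrier of 32.4 kcal/mol.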